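Bonds. I start there. Two bonds have to be made in `C[C:5]#[N+:1][CH2-:7].COC(=O)O[CH:4]=[CH2:3]>>COC(=O)O[C@@H:4]1[C:5](C)=[N:1][CH2:7][CH2:3]1`: C5-C4 and C7-C3. Nothing is drawn as breaking outright. C4-C3 drops to a single bond, and that is the alkene giving up its double bond.

Now the atoms. C5 carries a methyl group and is triple-bonded to N1, which holds the positive formal charge. C7 is a methylene end with the negative formal charge, and it is bonded to N1. On the other partner, C4 carries the oxygen of the carbonate group and C3 is the bare methylene end. So C5 joins the carbon with the oxygen on it, and C7 joins the terminal carbon. C4, C5, N1, C7 and C3 close up into a five-membered ring. In the product no atom carries a formal charge, and the methyl-bearing carbon keeps a double bond to nitrogen.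

The step drawn here, read from left to right, is a 1,3-dipolar cycloaddition of a nitrile ylide to an alkene.

I commit to three questions now. How high is the saddle point between these two ends? How much energy separates the two ends? And how far do these numbers differ from level to level?

The saddle point and the minima on both sides were optimised at B3LYP-D3(BJ)/def2-SVP. Every other level I take up is a single point on those structures. The level is B3LYP-D3(BJ)/def2-SVP in the gas phase, the energies are given in electronic energy and a barrier is counted from the separated molecules, unless something else is named.

Height first. The calculation finds a barrier of 1.8 kcal/mol at B3LYP-D3(BJ)/def2-SVP in the gas phase, in electronic energy, above the separated molecules. I want the second starting point as well. That one brings a barrier of 10.0 kcal/mol at B3LYP-D3(BJ)/def2-SVP in the gas phase, in electronic energy, above the complex of the two partners. Counted from the complex of the two partners the barrier in electronic energy at B3LYP-D3(BJ)/def2-SVP in the gas phase is 8.2 kcal/mol higher than counted from the separated molecules. Keep basis-set superposition in mind: with a double-zeta basis, partners that sit close use each other's basis functions, so the complex and the saddle point both come out a few kcal/mol too low relative to the separated molecules.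

Now the whole step. I note a reaction energy of -72.1 kcal/mol at B3LYP-D3(BJ)/def2-SVP in the gas phase, in electronic energy, between the separate, relaxed molecules of the two sides.

I go on to another basis set. For the saddle point I write down a barrier of 4.1 kcal/mol at B3LYP-D3(BJ)/def2-TZVP//B3LYP-D3(BJ)/def2-SVP in the gas phase, in electronic energy, above the separated molecules. For the two ends of the step I write down a reaction energy of -67.3 kcal/mol at B3LYP-D3(BJ)/def2-TZVP//B3LYP-D3(BJ)/def2-SVP in the gas phase, in electronic energy, between the separate, relaxed molecules of the two sides. In electronic energy in the gas phase, the change from B3LYP-D3(BJ)/def2-SVP to B3LYP-D3(BJ)/def2-TZVP//B3LYP-D3(BJ)/def2-SVP raises the barrier, counted from the separated molecules, by 2.3 kcal/mol.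

Then another functional. Here the saddle point carries a barrier of 2.5 kcal/mol at PBE0-D3(BJ)/def2-TZVP//B3LYP-D3(BJ)/def2-SVP in the gas phase, in electronic energy, above the separated molecules. The two ends of the step carry a reaction energy of -78.5 kcal/mol at PBE0-D3(BJ)/def2-TZVP//B3LYP-D3(BJ)/def2-SVP in the gas phase, in electronic energy, between the separate, relaxed molecules of the two sides. In electronic energy in the gas phase, the change from B3LYP-D3(BJ)/def2-SVP to PBE0-D3(BJ)/def2-TZVP//B3LYP-D3(BJ)/def2-SVP moves the barrier, counted from the separated molecules, by 0.7 kcal/mol: the two values count as about the same.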